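`O=S(=O)(Cc1nc2c(-c3ccc([O-])cc3)cc(Cl)cn2c1[N+:9](=O)[O-:3])c1ccccc1.[CH3:6][Cl:5]`

The bonds at stake are O3-C6 and C6-Cl5, and the step as drawn is `O=S(=O)(Cc1nc2c(-c3ccc([O-])cc3)cc(Cl)cn2c1[N+:9](=O)[O-:3])c1ccccc1.[CH3:6][Cl:5]>>O=S(=O)(Cc1nc2c(-c3ccc([O-])cc3)cc(Cl)cn2c1[N+:9](=O)[O:3][CH3:6])c1ccccc1.[Cl-:5]`. Read from left to right, O3-C6 forms and C6-Cl5 breaks. On the left, O3 is one of the two oxygens on N9, the one with the formal negative charge, and C6 is the methyl carbon of the chloromethane, bonded to Cl5 and three hydrogens. On the right, O3 carries the methyl group, N9 keeps its formal positive charge, and Cl5 stands alone as chloride. The substrate has a second formally negative oxygen, on one of its benzene rings, and that oxygen appears unchanged on both sides. A neural network potential, OrbMol v2, did the calculation.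

The drawing shows a halide displacement at carbon by an anion.

A chemist planning this wants one number, and two questions come up. How high is the barrier for making and breaking this pair of bonds? And when someone quotes "the barrier" of this one saddle point, which number is meant, and how far apart do the possible numbers stand?

For the height, note that the zero is the separated molecules, the scale gas-phase electronic energy, save where noted. In those terms the step carries a barrier of 36.5 kcal/mol, in electronic energy. Only one starting conformer was followed. The same saddle point also carries a barrier of 47.9 kcal/mol, in free energy (Grimme, 1 atm). Set beside the bare figure, the barrier rises by 11.4 kcal/mol when free energy (Grimme, 1 atm) takes the place of electronic energy. The standard state of a free energy for dissolved species is the fixed concentration at which every reacting species is reckoned to stand. Changing that setting gives the same saddle point a barrier of 46.0 kcal/mol, in free energy (Grimme, 1 M). With that setting, the barrier rises by 9.5 kcal/mol when free energy (Grimme, 1 M) takes the place of electronic energy. The potential stands in for ωB97M-V/def2-TZVPD.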